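`C/[CH:6]=[CH:7]/[CH2:1][B-:8](F)(F)[N+:4](C1CC1)=[CH2:3]>>C[C@H:6]([CH2:3][N:4](C1CC1)[B:8](F)F)[CH:7]=[CH2:1]`

`C/[CH:6]=[CH:7]/[CH2:1][B-:8](F)(F)[N+:4](C1OCCO1)=[CH2:3]>>C[C@@H:6]([CH2:3][N:4](C1OCCO1)[B:8](F)F)[CH:7]=[CH2:1]`

Each of the two reactions drawn here, read from left to right, is a transfer of the allyl group from boron to the imine carbon within the adduct of an allylborane with an imine, over a ring of six, giving an aminoborane.

Both reactants share one frame. The boron atom B8 bears two fluorine atoms and the methylene carbon C1 of an unsaturated chain, whose double bond joins C7 to C6, with a methyl group on C6. B8 is also bonded to N4, the nitrogen of an iminium unit, and N4 is double-bonded to the methylene carbon C3. As drawn, N4 carries a positive formal charge and B8 a negative one. In both reactions C6-C3 forms and C1-B8 breaks, C7-C1 rises to a double bond, and C6-C7 and N4-C3 each drop to a single bond. At the transition state, C1, C7, C6, C3, N4 and B8 form a ring of six atoms in a chair shape. The one group that is changed stands on N4. The cyclopropyl member has a three-membered carbon ring there. The 1,3-dioxolan-2-yl member has a five-membered ring of three carbons and two oxygens, attached through the carbon between the oxygens. N4 is bonded directly to C3 and B8, so the group sits next to an atom of each reacting bond. In each neutral product, N4 bears C3, the difluoroboryl group and the varied group, and C6 bears the methyl group, C3 and a vinyl group made of C7 and C1.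

Two barriers that lie 1.0 kcal/mol or less apart count as too close to call; the kind of energy and the medium stay the same throughout: electronic energy, in the gas phase; either member's barrier starts from the reactant at its lowest located minimum; one set of geometries, from B3LYP-D3(BJ)/def2-SVP, serves both levels.

At B3LYP/def2-SVP the barrier is 8.5 kcal/mol for the cyclopropyl member and 5.4 kcal/mol for the 1,3-dioxolan-2-yl member, a gap of 3.1 kcal/mol with the 1,3-dioxolan-2-yl member as the lower.

At B3LYP-D3(BJ)/def2-SVP, the cyclopropyl member has a barrier of 6.6 kcal/mol and the 1,3-dioxolan-2-yl member one of 3.9 kcal/mol; the 1,3-dioxolan-2-yl member's is the lower by 2.7 kcal/mol.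

Going from B3LYP/def2-SVP to B3LYP-D3(BJ)/def2-SVP, the barrier of the cyclopropyl member moves by -1.9 kcal/mol, that of the 1,3-dioxolan-2-yl member by -1.5 kcal/mol: the gap (the 1,3-dioxolan-2-yl member's barrier less the cyclopropyl member's) goes from -3.1 kcal/mol to -2.7 kcal/mol and so moves by 0.4 kcal/mol.

Among 182 counted pairs that 134 reactions of the class form, the same change of level moves a barrier by 1.4 kcal/mol in the median and a pair's gap by 0.4 kcal/mol, sizes without sign; eight of ten gaps move by 1.5 kcal/mol or less; where the gap is called at B3LYP/def2-SVP, in 113 pairs, the order holds at B3LYP-D3(BJ)/def2-SVP in 99, turns in none and is too close to call in 14; the class's count takes in this pair too.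

With a further pair of the class in view, the gap at B3LYP-D3(BJ)/def2-SVP is estimated as the gap at B3LYP/def2-SVP, plus or minus 1.5 kcal/mol in eight cases of ten; a single barrier is another matter: its median move, 1.4 kcal/mol, is at least twice the gap's, 0.4 kcal/mol; none of these numbers says how accurate either level is.

The gap of this pair moves by 0.4 kcal/mol, which lies within the 1.5 kcal/mol that covers eight cases of ten; and the order stands: the lower barrier is the 1,3-dioxolan-2-yl member's at B3LYP/def2-SVP and at B3LYP-D3(BJ)/def2-SVP.

How often such an estimate holds was counted on some computed cases of the class; for further cases it may hold less often.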